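What has to be known about the reacting atoms? In `[CH3:4][OH:9]`, C4 carries H4 and the hydroxyl oxygen O9, and O9 carries H9. In `CC(C)([CH:8]=[O:2])OC(F)(F)F`, C8 is the aldehyde carbon, double-bonded to O2 and joined to a quaternary carbon that bears two methyl groups and a trifluoromethoxy group. As drawn, the step reads `[CH3:4][OH:9].CC(C)(OC(F)(F)F)[CH:8]=[O:2]>>[CH2:4]=[O:9].CC(C)(OC(F)(F)F)[CH2:8][OH:2]`. As drawn, from left to right, this step is an uncatalysed transfer of two hydrogens from an alcohol to a carbonyl group. Which bonds have to change? H4-C4 breaks and H4-C8 forms, O9-H9 breaks and H9-O2 forms, C4-O9 rises to a double bond, and C8-O2 drops to a single bond.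

What should the energy balance be? The forecaster reasoned that reducing formaldehyde releases more energy than reducing a substituted aldehyde. It reasoned that the alkyl neighbour stabilises the carbonyl at C8, so the exchange should cost energy on its own. The forecaster argued that the trifluoromethoxy group destabilises that carbonyl and pulls the balance back toward the products. And how hard should the passage be? The forecaster reasoned that a carbon-hydrogen bond and an oxygen-hydrogen bond must stretch at once with no ionic or metal help. It expected the trifluoromethoxy group to ease hydride acceptance at C8 somewhat, and it expected the bulk around C8 to hinder the approach of the methanol carbon.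

In what terms is a barrier to be stated? What follows is electronic energy at ωB97M-V/def2-TZVP on geometries from B3LYP-D3(BJ)/def2-SVP in the gas phase wherever nothing else is named, with each barrier counted from the separated molecules. The calculation finds a 28.9 kcal/mol barrier in electronic energy above the separated molecules at ωB97M-V/def2-TZVP//B3LYP-D3(BJ)/def2-SVP in the gas phase. The blind forecast of 38.0 kcal/mol for the barrier in electronic energy above the separated molecules at ωB97M-V/def2-TZVP//B3LYP-D3(BJ)/def2-SVP in the gas phase was 9.1 kcal/mol too high.

From where does that count start? The two partners also form a complex, and that complex is a second possible zero. From it, the saddle point stands at a 32.6 kcal/mol barrier in electronic energy above the complex of the two partners at ωB97M-V/def2-TZVP//B3LYP-D3(BJ)/def2-SVP in the gas phase. How far apart do the two zeros lie? Counted from the complex of the two partners the barrier in electronic energy at B3LYP-D3(BJ)/def2-SVP in the gas phase is 8.0 kcal/mol higher than counted from the separated molecules. One caution: in a basis of this size each partner borrows the other's basis functions once the two are close, which lowers the complex and the transition state by a few kcal/mol against the separated molecules (basis-set superposition).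

Does the number survive a change of method on fixed geometries? With the saddle point and the minima on both sides kept as optimised at B3LYP-D3(BJ)/def2-SVP, the barrier in electronic energy above the separated molecules in the gas phase comes to 19.5 kcal/mol at B3LYP-D3(BJ)/def2-SVP, 25.3 kcal/mol at B3LYP-D3(BJ)/def2-TZVP, 17.3 kcal/mol at PBE0-D3(BJ)/def2-SVP and 28.9 kcal/mol at ωB97M-V/def2-TZVP. Set against the geometry's own level, going from B3LYP-D3(BJ)/def2-SVP to B3LYP-D3(BJ)/def2-TZVP//B3LYP-D3(BJ)/def2-SVP, in electronic energy in the gas phase, raises the barrier, counted from the separated molecules, by 5.8 kcal/mol. On the same comparison, going from B3LYP-D3(BJ)/def2-SVP to PBE0-D3(BJ)/def2-SVP//B3LYP-D3(BJ)/def2-SVP, in electronic energy in the gas phase, lowers the barrier, counted from the separated molecules, by 2.2 kcal/mol.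

What does a surrounding medium do to the count? For the polar continuum, going from the gas phase to a conductor-like polarizable continuum model of acetonitrile at B3LYP-D3(BJ)/def2-SVP, in electronic energy, raises the barrier, counted from the separated molecules, by 2.5 kcal/mol, and going from the gas phase to the SMD (solvation model based on density) continuum model of acetonitrile at B3LYP-D3(BJ)/def2-SVP, in electronic energy, raises the barrier, counted from the separated molecules, by 1.7 kcal/mol. For the nonpolar continuum, going from the gas phase to a conductor-like polarizable continuum model of toluene at B3LYP-D3(BJ)/def2-SVP, in electronic energy, raises the barrier, counted from the separated molecules, by 1.4 kcal/mol, and going from the gas phase to the SMD (solvation model based on density) continuum model of toluene at B3LYP-D3(BJ)/def2-SVP, in electronic energy, raises the barrier, counted from the separated molecules, by 1.1 kcal/mol.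

One question remains: where does the step lead? The step shows a 1.2 kcal/mol reaction energy in electronic energy between the minima at the two ends of the path at ωB97M-V/def2-TZVP//B3LYP-D3(BJ)/def2-SVP in the gas phase. It also shows a 2.0 kcal/mol reaction energy in electronic energy between the minima at the two ends of the path at B3LYP-D3(BJ)/def2-SVP in the gas phase. It further shows a 1.7 kcal/mol reaction energy in electronic energy between the separate, relaxed molecules of the two sides at ωB97M-V/def2-TZVP//B3LYP-D3(BJ)/def2-SVP in the gas phase. As to that balance, the blind forecast of 3.0 kcal/mol for the reaction energy in electronic energy between the separate, relaxed molecules of the two sides at ωB97M-V/def2-TZVP//B3LYP-D3(BJ)/def2-SVP in the gas phase was 1.3 kcal/mol too high, which counts as a hit.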